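`O=[N+]([O-])c1ccc([N:5]=[N+:8]=[N-:6])cc1.C[C:9]#[CH:2]`

Right, I start with the azide. N5 carries the aryl ring, and that ring has a nitro group para to N5. N8 is the middle nitrogen of the chain, with the formal plus charge. N6 is the terminal nitrogen, with the formal minus charge, and it carries nothing else. Now the alkyne. C9 carries a methyl group. C2 carries one hydrogen.

The reaction as drawn is this: `O=[N+]([O-])c1ccc([N:5]=[N+:8]=[N-:6])cc1.C[C:9]#[CH:2]>>C[c:9]1[n:5](-c2ccc([N+](=O)[O-])cc2)[n:8][n:6][cH:2]1`.

I read the product side next. N5 stays on its aryl ring, C9 keeps its methyl group, and C2 keeps its hydrogen. Two bonds form: N5-C9 and N6-C2. So the aryl-bearing nitrogen meets the methyl-bearing carbon, and the terminal nitrogen meets the hydrogen-bearing carbon. The product holds a five-membered ring. N5-N8 and N8-N6 are drawn as double bonds in the azide, and C9-C2 is drawn as a triple bond in the alkyne. Each of these three stands inside the new ring.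

As drawn, from left to right, this step is a 1,3-dipolar cycloaddition of an azide to an alkyne. The path has a single stage.

I need numbers now, and I take them from the calculation. Ahead of any energy I fix how to read them: unless the sentence names something else, read every energy as electronic energy at B3LYP-D3(BJ)/def2-SVP in the gas phase and every barrier as measured from the complex of the two partners. One more convention: by bond order is meant the Wiberg bond order in the IAO basis, by charge the IAO charge.

I look at the two pairs of atoms that must join, N5 with C9 and N6 with C2. 3% into the stretch of the path in which the bonds change, the electronic energy at B3LYP-D3(BJ)/def2-SVP in the gas phase stands at 13.3 kcal/mol above the complex of the two partners; N5-C9 is 2.55 Å long (bond order 0.06), N6-C2 is 2.42 Å long (0.09).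

Where does the transition state lie? The transition state comes at 29% of the stretch of the path in which the bonds change.

How high is it? The calculation finds a 19.6 kcal/mol barrier in electronic energy above the complex of the two partners at B3LYP-D3(BJ)/def2-SVP in the gas phase. Beside it stands a 24.8 kcal/mol barrier in electronic energy above the complex of the two partners at ωB97M-V/def2-TZVP//B3LYP-D3(BJ)/def2-SVP in the gas phase.

How far have the two forming bonds come at that saddle point? At the transition state the two forming bonds stand, on average, at 23% of their change in bond order; under 40% counts as early and over 60% as late, so it is early; the per cent of the stretch measures something else, the place on the way.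

Now I look again at N5 and C9, then at N6 and C2. 96% into the stretch of the path in which the bonds change, the electronic energy at B3LYP-D3(BJ)/def2-SVP in the gas phase stands at 46.0 kcal/mol below the complex of the two partners; N5-C9 is 1.53 Å long (bond order 1.10), N6-C2 is 1.38 Å long (1.27).

The path goes on beyond the point at 96% of that stretch: the energy there is still 16.4 kcal/mol above the minimum at the product end of the path. The calculation gives a reaction energy of -62.4 kcal/mol in electronic energy between the minima at the two ends of the path at B3LYP-D3(BJ)/def2-SVP in the gas phase.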